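`C[Si](C)(C)[C@@:9]1(C)[CH2:1][C:3](=O)[CH2:6]1`

The drawing puts a methyl group and a trimethylsilyl group on C9, a ring carbon that carries no hydrogen, and a carbonyl oxygen on C3, the ring carbon with no bond to C9. Between these two stand the methylene carbons C1 and C6, each bonded to both C9 and C3. The reaction as drawn is `C[Si](C)(C)[C@@:9]1(C)[CH2:1][C:3](=O)[CH2:6]1>>C[Si](C)(C)[C:9](C)=[CH2:6].O=[C:3]=[CH2:1]`.

As drawn, from left to right, this step is a [2+2] cycloreversion of a cyclobutanone to a ketene and an alkene.

On the left stands one molecule, `C[C:9]1([Si](C)(C)C)[CH2:1][C:3](=O)[CH2:6]1`, with a four-membered ring of carbons. On the right stand two molecules, the alkene `[CH2:6]=[C:9](C)[Si](C)(C)C` and the ketene `[CH2:1]=[C:3]=O`. Two bonds break: C1-C9 and C6-C3. C9-C6 rises to a double bond, and this is the double bond of the alkene. C1-C3 rises to a double bond, and this is the carbon-carbon bond of the ketene. The silicon atom of the alkene stands directly on a double-bond carbon, C9, and the other double-bond carbon, C6, is the methylene end. In the ketene, C3 bears the oxygen and C1 bears two hydrogens.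

Only the level of the energy changes: the geometries are those of B3LYP-D3(BJ)/def2-SVP; electronic energies in the gas phase are used throughout; a reaction energy is the difference between the separate, relaxed molecules of the two sides. This step's reaction energy reads 25.6 kcal/mol at B3LYP-D3(BJ)/def2-SVP and 18.6 kcal/mol at B3LYP-D3(BJ)/def2-TZVP; the shift is -7.0 kcal/mol. Over 53 counted steps of this class, shifts run from -7.3 kcal/mol to -6.1 kcal/mol in eight cases of ten, with a median of -6.6 kcal/mol; among those counted, this step lies inside that span. For a further step of this class, take 6.6 kcal/mol off the value at B3LYP-D3(BJ)/def2-SVP, and the result estimates its reaction energy at B3LYP-D3(BJ)/def2-TZVP, give or take 0.7 kcal/mol, that span's farthest reach from its median; it is the shift's spread that the margin measures: how near either level comes to the true value is another matter. This step by the rule: 25.6 kcal/mol less 6.6 kcal/mol comes to 19.0 kcal/mol; at B3LYP-D3(BJ)/def2-TZVP the calculation gives 18.6 kcal/mol, 0.4 kcal/mol away, inside the margin.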